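`Fc1ccc([C@@H:6]2[CH2:2][CH:4]=[N:7]2)cc1>>Fc1ccc(/[CH:6]=[N:7]/[CH:4]=[CH2:2])cc1`

`Fc1ccccc1[C@H:6]1[CH2:2][CH:4]=[N:7]1>>Fc1ccccc1/[CH:6]=[N:7]/[CH:4]=[CH2:2]`

The two reactions shown share their class: either one, taken from left to right as drawn, is a four-electron ring opening of a 1-azetine.

Both reactions share one skeleton: each starts from a ring of four atoms, C6, C2, C4 and N7, with C4 doubly bonded to N7 and an aryl group on C6. On the left-hand side of the 4-fluorophenyl member and of the 2-fluorophenyl member stands this ring. On the right-hand side of each stands an open chain, with the atoms in the sequence C2, C4, N7, C6; C2 is now a terminal methylene carbon, and C6 carries the aryl group at the other end. The bond C2-C6 breaks, and the ring is gone. C2-C4 rises to a double bond. N7-C6 rises to a double bond. C4-N7 drops to a single bond. The one group that is changed is the aryl group on C6, an atom whose bonds change, and it stands on C6 on both sides. The 4-fluorophenyl member has its fluorine on the phenyl carbon opposite the one bonded to C6; the 2-fluorophenyl member has it on the phenyl carbon next to that one. In both members the fluorine stands further off, on an atom whose bonds stay as drawn.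

Neither the kind of energy nor the level changes: each number is an electronic reaction energy at B3LYP-D3(BJ)/def2-SVP; both reaction energies are defined alike: the difference between the reactant and the product, each at its lowest located minimum, with the left-hand side subtracted; structures are not part of the comparison: reactants and products are the gas-phase ones in both media; lower means further towards the negative; at 1.0 kcal/mol or less apart, two reaction energies are too close to call.

In the gas phase, -16.2 kcal/mol is computed as the reaction energy of the 4-fluorophenyl member, -14.6 kcal/mol as that of the 2-fluorophenyl member; the difference comes to 1.6 kcal/mol, and the lower value belongs to the 4-fluorophenyl member.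

In a conductor-like polarizable continuum model of acetonitrile the 4-fluorophenyl member shows a reaction energy of -15.3 kcal/mol, the 2-fluorophenyl member one of -13.6 kcal/mol; the two differ by 1.7 kcal/mol, with the 4-fluorophenyl member the lower.

On paper, the 2-fluorophenyl member's reaction forwards and the 4-fluorophenyl member's backwards add up to an exchange, whose energy is the 2-fluorophenyl member's reaction energy less the 4-fluorophenyl member's.

On going from the gas phase to the conductor-like model of acetonitrile the reaction energy of the 4-fluorophenyl member shifts by +0.9 kcal/mol, the one of the 2-fluorophenyl member by +1.0 kcal/mol; the difference reads +1.6 kcal/mol in the gas phase and +1.7 kcal/mol in the conductor-like model of acetonitrile and so changes by 0.1 kcal/mol.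

For 313 pairs from 264 reactions of the class, a reaction energy shifts by 0.9 kcal/mol in the median, a difference by 0.4 kcal/mol (sizes only); eight in ten differences change by 0.8 kcal/mol at most; for the 232 pairs that can be ranked in the gas phase, the ranking in the conductor-like model of acetonitrile is the same in 218, reversed in none and too close to call in 14; this pair was itself counted.

Looking ahead to the next pair of this class, the difference in the conductor-like model of acetonitrile can be put equal to the one in the gas phase, a rule that is off by 0.8 kcal/mol or less eight times out of ten; in 218 of the 232 ranked pairs the lower member stays the same; the 0.4 kcal/mol of a difference compares with 0.9 kcal/mol for a reaction energy on its own: at least double; the counts compare one setting with the other and give no verdict on the continuum model.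

This pair: a change of 0.1 kcal/mol in the difference, within the 0.8 kcal/mol that covers eight pairs in ten; the 4-fluorophenyl member stays the lower member, in the gas phase and in the conductor-like model of acetonitrile.

How often such an estimate holds was counted on some computed cases of the class; for further cases it may hold less often.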